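Start with me at the drawing and look at what sits on each reacting atom. In `[CH2:4]=[S+:2][O-:3]` you have C4, a methylene end with its two hydrogens, joined by a double bond to S2. S2 carries the positive formal charge and holds O3, which carries the negative one. C4 and O3 are therefore the two outer atoms of a chain of three, with S2 in the middle. Now take the other partner, `C[C:9]#[C:5]C(F)(F)F`. Its triple bond runs between C9 and C5. C9 bears a methyl group, and C5 bears a trifluoromethyl group, three fluorines on one carbon. Neither alkyne carbon carries a hydrogen. Here is the step as drawn: `[CH2:4]=[S+:2][O-:3].C[C:9]#[C:5]C(F)(F)F>>C[C:9]1=[C:5](C(F)(F)F)[O:3][S:2][CH2:4]1`. As drawn, from left to right, this step is a 1,3-dipolar cycloaddition of a sulfine (a thiocarbonyl oxide) to an alkyne.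

Read the right-hand side with care, and you see which atoms meet. C4 is now bonded to C9, the carbon with the methyl group, and O3 is bonded to C5, the carbon with the trifluoromethyl group. Two bonds form, then: C4-C9 and O3-C5. C4-S2 drops to a single bond. C9-C5 stands as a double bond in the product, with its methyl and trifluoromethyl groups still in place. The product, `C[C:9]1=[C:5](C(F)(F)F)[O:3][S:2][CH2:4]1`, is a ring of five atoms. Its ring runs from S2 through O3, C5 and C9 to C4 and back to S2. It holds every atom of both partners, and you will find no formal charge left on it.

Now you are ready to walk along the path, and you need the ground rules for it. For the energies from here on, the level is B3LYP-D3(BJ)/def2-SVP in the gas phase and the energies are given in electronic energy, unless something else is named; a barrier is counted from the complex of the two partners. For the bonds, bond orders are Wiberg bond orders in the IAO basis and charges are IAO charges.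

Where on the path does the transition state lie? The transition state lies at 38% of the stretch of the path in which the bonds change, and judged by how far the bond changes have come, the transition state is early. How long are C4-C9 and O3-C5 at that point? 38% into the stretch of the path in which the bonds change, the electronic energy at B3LYP-D3(BJ)/def2-SVP in the gas phase stands at 17.6 kcal/mol above the complex of the two partners; C4-C9 is 2.25 Å long (bond order 0.33), O3-C5 is 2.14 Å long (0.29). How high is the climb to it? The calculation finds a barrier in electronic energy above the complex of the two partners at B3LYP-D3(BJ)/def2-SVP in the gas phase that comes to 17.6 kcal/mol. Beside it stands a barrier in electronic energy above the complex of the two partners at ωB97M-V/def2-TZVP//B3LYP-D3(BJ)/def2-SVP in the gas phase that comes to 25.2 kcal/mol. The path runs in one stage.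

Now keep your eye on C4-C9 and O3-C5 on the far side of the transition state. 97% into the stretch of the path in which the bonds change, the electronic energy at B3LYP-D3(BJ)/def2-SVP in the gas phase stands at 39.3 kcal/mol below the complex of the two partners; C4-C9 is 1.57 Å long (bond order 0.97), O3-C5 is 1.47 Å long (0.97). At 97% of that stretch the path is not yet at its end: the energy there lies 19.6 kcal/mol above the minimum at the product end of the path. For the whole step you have a -58.9 kcal/mol reaction energy in electronic energy between the minima at the two ends of the path at B3LYP-D3(BJ)/def2-SVP in the gas phase. Oxidised sulfur needs a larger basis than def2-SVP. On the same geometries the more reliable ωB97M-V/def2-TZVP gives this step a reaction energy of -48.4 kcal/mol.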